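In `CC[C:3]#[N+:7][N-:1]C.Fc1ccc([C:6]#[CH:4])cc1>>CC[c:3]1[n:7][n:1](C)[cH:4][c:6]1-c1ccc(F)cc1`, C3 carries an ethyl group and is drawn with a triple bond to the positively charged N7, whose neighbour N1 holds the negative charge and a methyl group. On the other partner, C6 carries the fluorophenyl group, and C4 is the terminal carbon with its hydrogen. As drawn, from left to right, this step is a 1,3-dipolar cycloaddition of a nitrile imine to an alkyne. Two bonds form, C3-C6 and N1-C4. The chain C3, N7, N1 supplies three ring atoms, the pair C6 and C4 supplies two, and the product `CC[c:3]1[n:7][n:1](C)[cH:4][c:6]1-c1ccc(F)cc1` is a five-membered ring with the ethyl group on C3, the methyl group on N1 and the fluorophenyl group on C6.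

The saddle point and the minima on both sides were optimised at B3LYP-D3(BJ)/def2-SVP, and every other level named here is a single point on those structures. How high is the barrier of this step at each level? What reaction energy does each level assign to it? The setting, unless another is named: electronic energy, B3LYP-D3(BJ)/def2-SVP, the gas phase; a barrier is measured from the separated molecules.

The geometry's own level yields a barrier of 3.4 kcal/mol at B3LYP-D3(BJ)/def2-SVP in the gas phase, in electronic energy, above the separated molecules. For the whole step it returns a -110.4 kcal/mol reaction energy at B3LYP-D3(BJ)/def2-SVP in the gas phase, in electronic energy, between the separate, relaxed molecules of the two sides. Leaving the dispersion term out of that level gives a barrier of 11.3 kcal/mol at B3LYP/def2-SVP//B3LYP-D3(BJ)/def2-SVP in the gas phase, in electronic energy, above the separated molecules. The step then has a -102.6 kcal/mol reaction energy at B3LYP/def2-SVP//B3LYP-D3(BJ)/def2-SVP in the gas phase, in electronic energy, between the separate, relaxed molecules of the two sides. At B3LYP-D3(BJ)/def2-SVP, in electronic energy, the D3(BJ) dispersion term lowers the barrier, counted from the separated molecules, by 7.9 kcal/mol.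

A change of basis set comes next, with the dispersion term back in place, and the calculation arrives at a barrier of 6.0 kcal/mol at B3LYP-D3(BJ)/def2-TZVP//B3LYP-D3(BJ)/def2-SVP in the gas phase, in electronic energy, above the separated molecules. The same level assigns the step a -101.7 kcal/mol reaction energy at B3LYP-D3(BJ)/def2-TZVP//B3LYP-D3(BJ)/def2-SVP in the gas phase, in electronic energy, between the separate, relaxed molecules of the two sides. With B3LYP-D3(BJ)/def2-SVP as the reference, B3LYP-D3(BJ)/def2-TZVP//B3LYP-D3(BJ)/def2-SVP gives a barrier, counted from the separated molecules, that is 2.6 kcal/mol higher, in electronic energy in the gas phase.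

Keeping this basis set and changing to a second functional leads to a barrier of 4.9 kcal/mol at PBE0-D3(BJ)/def2-TZVP//B3LYP-D3(BJ)/def2-SVP in the gas phase, in electronic energy, above the separated molecules. The step here has a -114.1 kcal/mol reaction energy at PBE0-D3(BJ)/def2-TZVP//B3LYP-D3(BJ)/def2-SVP in the gas phase, in electronic energy, between the separate, relaxed molecules of the two sides. With B3LYP-D3(BJ)/def2-SVP as the reference, PBE0-D3(BJ)/def2-TZVP//B3LYP-D3(BJ)/def2-SVP gives a barrier, counted from the separated molecules, that is 1.5 kcal/mol higher, in electronic energy in the gas phase.

A third functional appears with two basis sets. With the basis set of the last two levels it yields a barrier of 8.5 kcal/mol at ωB97X-D/def2-TZVP//B3LYP-D3(BJ)/def2-SVP in the gas phase, in electronic energy, above the separated molecules. Its value for the whole step is a -111.2 kcal/mol reaction energy at ωB97X-D/def2-TZVP//B3LYP-D3(BJ)/def2-SVP in the gas phase, in electronic energy, between the separate, relaxed molecules of the two sides. With B3LYP-D3(BJ)/def2-SVP as the reference, ωB97X-D/def2-TZVP//B3LYP-D3(BJ)/def2-SVP gives a barrier, counted from the separated molecules, that is 5.1 kcal/mol higher, in electronic energy in the gas phase. The other basis set paired with this third functional gives a barrier of 6.7 kcal/mol at ωB97X-D/6-311+G(d,p)//B3LYP-D3(BJ)/def2-SVP in the gas phase, in electronic energy, above the separated molecules. For the whole step the entry is a -112.6 kcal/mol reaction energy at ωB97X-D/6-311+G(d,p)//B3LYP-D3(BJ)/def2-SVP in the gas phase, in electronic energy, between the separate, relaxed molecules of the two sides. With B3LYP-D3(BJ)/def2-SVP as the reference, ωB97X-D/6-311+G(d,p)//B3LYP-D3(BJ)/def2-SVP gives a barrier, counted from the separated molecules, that is 3.3 kcal/mol higher, in electronic energy in the gas phase.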